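Notes to self on the ring contraction of `C[C:8]1=[C:1](N)N[CH2:4][C:5]1=[O:7]` to `C[C:8](=[C:5]=[O:7])[C@:1]1(N)[CH2:4]N1`. Start with what sits where. The reactant is a five-membered ring. C1 carries an amino group and is also bonded to the ring nitrogen. C8 carries a methyl group and is double-bonded to C1. C5 is the ketone carbon, with O7 on it, and it stands between C8 and the methylene carbon C4. C4 is bonded to the ring nitrogen on its other side.

With labels the step is `C[C:8]1=[C:1](N)N[CH2:4][C:5]1=[O:7]>>C[C:8](=[C:5]=[O:7])[C@@:1]1(N)N[CH2:4]1`. As drawn, C4-C1 forms and C4-C5 breaks. C1-C8 drops to a single bond and C5-C8 rises to a double bond. The methylene carbon therefore moves from the ketone carbon to the amino-bearing carbon, and a three-membered ring of C1, C4 and the nitrogen is left, with a ketene hanging off C1. The reacting atoms C1, C8, C5 and C4 make a ring of four atoms at the transition state.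

What would one expect from the structures alone? The forecaster reasoned that a small ring and a cumulated carbonyl group both cost energy, so it expected the product to lie well above the reactant. The forecaster thought the nitrogen lone pairs on C1 would help that carbon take up the migrating atom, but it judged that this help would not make up for the lost conjugation. The barrier was expected to be very high on these grounds. The forecaster argued that a step so strongly uphill should have a transition state that looks like the product, meaning a late one. It reasoned that the migrating carbon would have to detach largely from C5 before it could bond well to C1, so the cleavage of C4-C5 should run ahead of the making of C4-C1. The forecaster pictured a single stage with no intermediate.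

Two conventions before any numbers. On energies: unless something else is named, an energy here is an electronic energy at B3LYP-D3(BJ)/def2-SVP in the gas phase, and a barrier is counted from the minimum at the reactant end of the path. On the bonding measures: by bond order is meant the Wiberg bond order in the IAO basis, by charge the IAO charge.

Now walk the path. The thing to watch in the middle of the stretch is where C4 stands between its old partner and its new one: 50% into the stretch of the path in which the bonds change, the electronic energy at B3LYP-D3(BJ)/def2-SVP in the gas phase stands at 77.9 kcal/mol above the minimum at the reactant end of the path; C4-C1 is 1.99 Å long (bond order 0.24), C4-C5 is 2.21 Å long (0.42). Where is the top? The calculation puts a barrier of 81.9 kcal/mol in electronic energy above the minimum at the reactant end of the path at B3LYP-D3(BJ)/def2-SVP in the gas phase. A single-point check on the same geometry gives a barrier of 81.6 kcal/mol in electronic energy above the minimum at the reactant end of the path at ωB97M-V/def2-TZVP//B3LYP-D3(BJ)/def2-SVP in the gas phase. On the height: the blind forecast of 55.0 kcal/mol for the barrier in electronic energy above the minimum at the reactant end of the path at B3LYP-D3(BJ)/def2-SVP in the gas phase came out 26.9 kcal/mol too low.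

On the location of the saddle point: the blind forecast that the transition state would be late holds: judged by how far the bond changes have come, the transition state is late.

Next look at the product end, where the question is what remains between C4 and C5 and how the three-membered ring stands: 99% into the stretch of the path in which the bonds change, the electronic energy at B3LYP-D3(BJ)/def2-SVP in the gas phase stands at 66.3 kcal/mol above the minimum at the reactant end of the path; C4-C1 is 1.58 Å long (bond order 0.87), C4-C5 is 2.54 Å long (0.03).

On the number of stages: the blind forecast that the path would run in one stage holds: the path runs in one stage. On the sequence of the two sigma bonds: the forecast that C4-C5 would change before C4-C1 along the path has the numbers leaning for it: the bond orders in the middle of the stretch put C4-C5 ahead, though the lead is not wide enough on every measure for a firm call.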